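`C=C[C:5]#[N+:1][O-:7].O=C1C=CC(=O)[CH:9]=[C:2]1Cl>>C=C[C:5]1=[N:1][O:7][C@:2]2(Cl)C(=O)C=CC(=O)[C@H:9]12`

`C=C[C:5]#[N+:1][O-:7].COC(=O)[C:2]1=[CH:9]C(=O)C=CC1=O>>C=C[C:5]1=[N:1][O:7][C@:2]2(C(=O)OC)C(=O)C=CC(=O)[C@H:9]12`

As drawn, from left to right, either reaction is a 1,3-dipolar cycloaddition of a nitrile oxide to an alkene.

The single change: the group on C2 of the quinone is a chlorine atom in the chloro member and a methoxycarbonyl group, a methyl ester joined through its carbonyl carbon, in the methoxycarbonyl member. The other molecule is the same nitrile oxide in both: a vinyl group on C5, C5 triple-bonded to N1, and N1 joined to O7, with the positive charge on N1 and the negative charge on O7. The quinone is a six-membered ring with two ketone carbonyls opposite each other and two ring double bonds. One of these is C9-C2, the one that reacts; C9 carries a hydrogen and C2 carries the varied group.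

Two bonds form in both members: C5-C9 and O7-C2. Nothing breaks outright as drawn. C5-N1 drops to a double bond and C9-C2 drops to a single bond. Note for later: the varied group sits directly on C2, a reacting atom that takes the new bond to O7.

Each product is a fused bicycle. A new ring of five atoms, C5, N1, O7, C2 and C9, shares the C9-C2 edge with the six-membered ring. C2 ends up with four neighbours and no hydrogen: O7, C9, a ring carbonyl carbon and the varied group. The vinyl group stays on C5, and the second ring double bond and both ketones are untouched.

Two barriers that lie 1.0 kcal/mol or less apart count as too close to call; a barrier means, for both members, the height above the separated molecules; the energies at both levels rest on the geometries optimised at B3LYP-D3(BJ)/def2-SVP; every barrier below is an electronic energy in the gas phase.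

The barriers at M06-2X/def2-TZVP are 13.4 kcal/mol for the chloro member and 10.5 kcal/mol for the methoxycarbonyl member: the two lie 2.9 kcal/mol apart, and the methoxycarbonyl member has the lower barrier.

For the chloro member the barrier at ωB97M-V/def2-TZVP is 9.7 kcal/mol, for the methoxycarbonyl member it is 6.9 kcal/mol: the methoxycarbonyl member has the lower one, by 2.8 kcal/mol.

With the change of level the chloro member's barrier moves by -3.7 kcal/mol and the methoxycarbonyl member's by -3.6 kcal/mol; the gap between the two, counted as the methoxycarbonyl member's barrier less the chloro member's, changes from -2.9 kcal/mol to -2.8 kcal/mol, by 0.1 kcal/mol.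

Among 865 counted pairs that 961 reactions of the class form, the same change of level moves a barrier by 3.1 kcal/mol in the median and a pair's gap by 0.2 kcal/mol, sizes without sign; eight of ten gaps move by 0.6 kcal/mol or less; the order that is called at M06-2X/def2-TZVP, in 479 pairs, stands at ωB97M-V/def2-TZVP in 462, is turned round in none and is too close to call in 17; this pair is among those counted.

As for a further pair of this class, the gap at M06-2X/def2-TZVP carries over to ωB97M-V/def2-TZVP as it is, within 0.6 kcal/mol in eight cases of ten; against a gap's 0.2 kcal/mol, a barrier's own median move is 3.1 kcal/mol: twice as much or more; the 0.6 kcal/mol comes from the spread of the gaps' moves and holds nothing of the error of either level.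

Here the gap moves by 0.1 kcal/mol and so lies within the 0.6 kcal/mol that eight of ten keep; the methoxycarbonyl member has the lower barrier at M06-2X/def2-TZVP and at ωB97M-V/def2-TZVP alike: the order holds.

How often such an estimate holds was counted on some computed cases of the class; for further cases it may hold less often.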